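What is the barrier of this step, and how far does the quoted number depend on the kind of energy and the level of theory?

The reactant `O=[c:7]1[o:8][c:2](-c2ccc(Cc3ccccc3)o2)[n:1][s:3]1` is a five-membered ring of N1, S3, C7, O8 and C2. C7 carries the exocyclic carbonyl oxygen and is bonded to S3 and O8. C2 is bonded to O8 and N1 and carries a furan ring, and that furan ring carries a benzyl group at its other carbon next to the ring oxygen.

Drawn in full, the step is `O=[c:7]1[o:8][c:2](-c2ccc(Cc3ccccc3)o2)[n:1][s:3]1>>O=[C:7]=[O:8].c1ccc(Cc2ccc([C:2]#[N+:1][S-:3])o2)cc1`. The step drawn here, read from left to right, is a loss of carbon dioxide from a 1,3,4-oxathiazol-2-one to a nitrile sulfide. Two bonds break, C2-O8 and S3-C7. C7-O8 rises to a double bond. C2 and N1 end up joined by a triple bond, with the formal positive charge on N1 and the formal negative charge on S3.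

How high is the saddle point between these two ends? How far does that number move from one kind of energy to the next, and from one level of theory to the next?

What follows is electronic energy at ωB97M-V/def2-TZVP on geometries from B3LYP-D3(BJ)/def2-SVP in the gas phase wherever nothing else is named, with each barrier counted from the reactant at its lowest located minimum. For the bare electronic energy, the calculation finds a barrier of 42.7 kcal/mol in electronic energy above the reactant at its lowest located minimum at ωB97M-V/def2-TZVP//B3LYP-D3(BJ)/def2-SVP in the gas phase.

The kind of energy comes next. With zero-point energy included, the step has a barrier of 40.5 kcal/mol in electronic energy with zero-point energy above the reactant at its lowest located minimum at ωB97M-V/def2-TZVP//B3LYP-D3(BJ)/def2-SVP in the gas phase. The enthalpy of activation is the enthalpy of the saddle point minus that of the reactant, which puts thermal energy on top of the zero-point energy. This quantity comes out as a barrier of 41.1 kcal/mol in enthalpy above the reactant at its lowest located minimum at ωB97M-V/def2-TZVP//B3LYP-D3(BJ)/def2-SVP in the gas phase. Turning to free energy, the step has a barrier of 38.5 kcal/mol in free energy (harmonic, 1 atm) above the reactant at its lowest located minimum at ωB97M-V/def2-TZVP//B3LYP-D3(BJ)/def2-SVP in the gas phase. With the standard state changed, the saddle point stands at a barrier of 38.5 kcal/mol in free energy (harmonic, 1 M) above the reactant at its lowest located minimum at ωB97M-V/def2-TZVP//B3LYP-D3(BJ)/def2-SVP in the gas phase. With the low modes treated after Grimme, the step has a barrier of 39.3 kcal/mol in free energy (low modes after Grimme, 1 atm) above the reactant at its lowest located minimum at ωB97M-V/def2-TZVP//B3LYP-D3(BJ)/def2-SVP in the gas phase. With the standard state changed in this treatment too, the saddle point stands at a barrier of 39.3 kcal/mol in free energy (low modes after Grimme, 1 M) above the reactant at its lowest located minimum at ωB97M-V/def2-TZVP//B3LYP-D3(BJ)/def2-SVP in the gas phase.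

The level of theory is the remaining variable. Keeping the structures of the saddle point and of the minima on both sides as B3LYP-D3(BJ)/def2-SVP gave them, the barrier in electronic energy above the reactant at its lowest located minimum in the gas phase is 35.0 kcal/mol at B3LYP-D3(BJ)/def2-SVP, 41.2 kcal/mol at PBE0-D3(BJ)/def2-SVP, 41.8 kcal/mol at ωB97X-D/def2-SVP, 42.1 kcal/mol at ωB97X-D/def2-TZVP and 42.7 kcal/mol at ωB97M-V/def2-TZVP. Taking the alternatives one at a time, set against B3LYP-D3(BJ)/def2-SVP, PBE0-D3(BJ)/def2-SVP//B3LYP-D3(BJ)/def2-SVP raises the barrier, counted from the reactant at its lowest located minimum, by 6.2 kcal/mol, both in electronic energy in the gas phase. For the next alternative, set against B3LYP-D3(BJ)/def2-SVP, ωB97X-D/def2-SVP//B3LYP-D3(BJ)/def2-SVP raises the barrier, counted from the reactant at its lowest located minimum, by 6.8 kcal/mol, both in electronic energy in the gas phase. With the basis set exchanged, set against B3LYP-D3(BJ)/def2-SVP, ωB97X-D/def2-TZVP//B3LYP-D3(BJ)/def2-SVP raises the barrier, counted from the reactant at its lowest located minimum, by 7.1 kcal/mol, both in electronic energy in the gas phase.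

Where does the step lead? The step has a 17.6 kcal/mol reaction energy in electronic energy between the minima at the two ends of the path at ωB97M-V/def2-TZVP//B3LYP-D3(BJ)/def2-SVP in the gas phase. The step shows a 7.9 kcal/mol reaction energy in electronic energy between the minima at the two ends of the path at B3LYP-D3(BJ)/def2-SVP in the gas phase.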